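`O=c1o[cH:9][cH:7][cH:3][cH:8]1.C1CC1[CH:5]=[CH2:1]>>O=C1O[C@@H:9]2[CH:7]=[CH:3][C@H:8]1[C@@H:5](C1CC1)[CH2:1]2`

`O=c1o[cH:9][cH:7][cH:3][cH:8]1.O=[N+]([O-])[CH:5]=[CH2:1]>>O=C1O[C@H:9]2[CH:7]=[CH:3][C@@H:8]1[C@H:5]([N+](=O)[O-])[CH2:1]2`

Read from left to right, both reactions drawn here are of one class: each is a Diels-Alder reaction of a 2-pyrone with an alkene.

The single change between the two structures lies on the alkene: the cyclopropyl member carries a cyclopropyl group on C5, and the nitro member carries a nitro group on that atom. The pyrone is the partner common to both members. It is a ring of six atoms, one of them oxygen, and the carbon beside that ring oxygen bears a carbonyl oxygen. C9 is bound to the ring oxygen and C8 to the carbonyl carbon, and the diene runs C8, C3, C7, C9, drawn with double bonds at C8-C3 and C7-C9. In the alkene, C5 is doubly bound to C1, a methylene end. In each member, C8-C5 forms and C9-C1 forms, and no bond breaks. C8-C3, C7-C9 and C5-C1 each drop to a single bond, while C3-C7 rises to a double bond. The varied group therefore stands directly on an atom that gains a bond, C5, which becomes joined to C8. Each product is a bridged bicyclic lactone with C8 and C9 as bridgeheads. Three links join them: the carbonyl carbon with the ring oxygen, C3-C7, and C5-C1. The cyclopropyl group or the nitro group remains on C5.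

No structure is optimised anew for either level: the geometries are those of B3LYP-D3(BJ)/def2-SVP; either member's barrier starts from the separated molecules; electronic energy and the gas phase apply to every barrier here; which barrier is the lower is said only for gaps over 1.0 kcal/mol.

At B3LYP/def2-SVP, the cyclopropyl member has a barrier of 26.3 kcal/mol and the nitro member one of 20.9 kcal/mol: the two lie 5.4 kcal/mol apart, and the nitro member has the lower barrier.

The cyclopropyl member comes to a barrier of 16.4 kcal/mol at B3LYP-D3(BJ)/def2-SVP, the nitro member to one of 11.4 kcal/mol; the nitro member's is the lower by 5.0 kcal/mol.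

Between B3LYP/def2-SVP and B3LYP-D3(BJ)/def2-SVP the two barriers move by -9.9 kcal/mol (the cyclopropyl member) and -9.5 kcal/mol (the nitro member); the nitro member's barrier less the cyclopropyl member's makes a gap of -5.4 kcal/mol before the change and of -5.0 kcal/mol after, a move of 0.4 kcal/mol.

Taking the counted pairs of the class together, 178 pairs of 125 reactions, a gap moves by 0.8 kcal/mol in the median where a barrier moves by 11.0 kcal/mol (sizes alone), and by 1.4 kcal/mol or less in eight pairs of ten; counted over the 122 pairs whose gap is called at B3LYP/def2-SVP: the same order at B3LYP-D3(BJ)/def2-SVP in 107, the other order in 1, too close to call in 14; this pair is one of those counted.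

If a further pair of this class is in question, the gap at B3LYP-D3(BJ)/def2-SVP is estimated as the gap at B3LYP/def2-SVP, plus or minus 1.4 kcal/mol in eight cases of ten; the barriers themselves move at least twice as far: 11.0 kcal/mol in the median against 0.8 kcal/mol; what is counted is what the change of level does to a pair's gap, not the error of either level.

With 0.4 kcal/mol, the move of this pair's gap lies within the allowance of 1.4 kcal/mol; the nitro member has the lower barrier at B3LYP/def2-SVP and at B3LYP-D3(BJ)/def2-SVP alike: the order holds.

How often such an estimate holds was counted on some computed cases of the class; for further cases it may hold less often.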